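Look at this step, with labels on the reacting atoms: `C(CCCC)[C@H:6]([C:4]#CC#C[C@@H](O)CCCCC)O.c12c(C([N:5](C2=O)[O:9])=O)cccc1>>C(CC[C:6](O)[C:4]#CC#C[C@H](CCCCC)O)CC.c1cccc2c1C(=O)[N:5]([OH:9])C2=O`. The forecaster thought that the oxygen-centred radical of the phthalimide oxyl would remove H6 from C6, the carbinol carbon. It reasoned that this would leave a carbon radical and the neutral hydroxy imide. In kind, the step is a hydrogen atom transfer to the phthalimide N-oxyl radical. The forecaster was shown the structures, the bonds that change, the method and what was asked, and no number.

What did that carbon look like to the forecaster? The forecaster judged C6 to be unusually well activated. It reasoned that the hydroxyl oxygen should stabilise the developing radical through a lone pair. It reasoned as well that the unpaired electron could delocalise along the conjugated triple bonds. The carbon-hydrogen bond should therefore be considerably weaker than an ordinary secondary one. It should probably be somewhat weaker than the new oxygen-hydrogen bond too. The forecaster concluded that the step should be moderately exothermic.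

How high should the barrier be? The forecaster pictured the imide oxyl as a fairly electrophilic abstractor because of its two carbonyl groups. A polar effect should lower the barrier a little further. The forecaster thought the hydroxyl group might stabilise the pair of partners through the oxyl or a carbonyl oxygen. Part of that stabilisation should be lost at the saddle point, and that loss would raise the barrier. The forecaster argued that nitroxyl-type radicals were sluggish abstractors since their own radical was stabilised. The forecaster judged these effects together to reach one figure for the barrier.

And the hydrogen between the two heavy atoms? The forecaster reasoned that a thermoneutral transfer would have the carbon-hydrogen distance clearly longer than the oxygen-hydrogen distance, because the carbon bond was naturally longer. The forecaster expected the exothermicity to move the transition state slightly earlier. That shift should shorten C6-H6 and lengthen H6-O9 relative to the thermoneutral case.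

Now you can turn to the calculation. Counting starts at the partners' complex, with gas-phase electronic energy. Both energies and geometries are those of a neural network potential, OrbMol v2. The potential was fitted to ωB97M-V with def2-TZVPD. Electronic energies were corrected by a small network taught on related steps at the potential's target DFT level.

How high is the climb? You get a 15.9 kcal/mol barrier. The blind forecast of 11.0 kcal/mol for the barrier ended up 4.9 kcal/mol too low. And the balance of the whole step? Here you have a -9.4 kcal/mol reaction energy, from the first minimum to the last, where the products stay together as one complex. One arrangement and conformer of the partners was followed, and a lower one may exist.

Turn now to the atoms beside the transfer. On the carbon side you find a C4-C6 separation of 1.47 Å at the path's start, C4-C6 measuring 1.44 Å at the saddle and C4-C6 measuring 1.36 Å in the path's last minimum. On the imide side you find N5-O9 at 1.25 Å at the path's start, N5-O9 measuring 1.31 Å in the transition state and N5-O9 measuring 1.37 Å at the product end of the path.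

What about the hydrogen itself? The bond that breaks joins C6 to H6. You find C6-H6 measuring 1.10 Å at the path's reactant end and C6-H6 measuring 1.28 Å at the transition state. The guess of 1.27 Å for C6-H6 ended up 0.01 Å too short. The bond that forms joins H6 to O9. You find H6-O9 measuring 0.98 Å at the product end of the path and H6-O9 measuring 1.30 Å in the transition structure. The forecast of 1.24 Å for H6-O9 was 0.06 Å too short. The electronic energies include no zero-point energy, and a hydrogen moves in this step. Not drawn is a hydrogen bond at all three points, from a hydroxyl hydrogen that stays on its atom to a carbonyl oxygen (two bonds from N5). A hydrogen bond that is not drawn joins the former H6 to a hydroxyl oxygen (one bond from C6) at the end.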